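In the step `C[C@@H:8](c1ccoc1)[C:1](=O)[CH:7]=[N+:5]=[N-:2]>>C[C@@H:8](c1ccoc1)[CH:7]=[C:1]=O.[N:5]#[N:2]`, which bonds have to be made and broken, and what stands at the reacting atoms? The step drawn here, read from left to right, is a Wolff rearrangement. The bond C8-C7 has to be made, and the bonds C8-C1 and C7-N5 have to be broken. The left side holds a single molecule, the diazo ketone `C[C@H:8]([C:1](=O)[CH:7]=[N+:5]=[N-:2])c1ccoc1`. In it the carbonyl carbon C1 stands between C8 and C7. C7 bears one hydrogen and is drawn with a double bond to N5, which carries a formal positive charge, while the terminal atom N2 carries a formal negative charge. C8 is a stereocentre and bears a hydrogen, a methyl group and a furan ring, bonded through a ring carbon that is not adjacent to the ring oxygen. The right side holds two molecules. One is the ketene `C[C@H:8]([CH:7]=[C:1]=O)c1ccoc1`, in which C8 is bonded to C7 and C1-C7 rises to a double bond, giving a chain of two cumulated double bonds from C7 through C1 to the oxygen. The other is dinitrogen `[N:5]#[N:2]`, made up of N5 and N2: the bond N5-N2, drawn double on the left, is triple here. Neither product carries a formal charge.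

Both reaction energies are taken between the separate, relaxed molecules of the two sides, the reactant side's energy being taken off the product side's; the geometries, the harmonic frequencies and the energies all come from one level, B3LYP-D3(BJ)/def2-SVP in the gas phase; throughout this class one molecule becomes two; free energies are for ideal gases at 298.15 K, each species at 1 atm. For this step the calculation gives a reaction energy of -20.4 kcal/mol in electronic energy and of -32.8 kcal/mol in free energy: its correction is -12.4 kcal/mol. The entropy term alone comes to -10.5 kcal/mol: two molecules move and turn freely where one did, and what was vibration is now free motion; the rest of the correction, -1.9 kcal/mol, is zero-point energy and thermal enthalpy. Over all 8,144 computed steps in which one molecule becomes two, whatever their class, none larger than 24 non-hydrogen atoms, the correction has a median of -15.1 kcal/mol, and four in five lie between -17.1 kcal/mol and -13.3 kcal/mol; for a similar step of a class not counted here: take 15.1 kcal/mol off its electronic reaction energy; margin 2.0 kcal/mol. That margin comes from the steps counted, most of which lose a small molecule, and does not hold for every class: many steps that split a molecule take off about 18 kcal/mol. Set apart as this class, 110 counted steps show a median correction of -12.7 kcal/mol, with -13.3 kcal/mol to -12.1 kcal/mol for four in five; this step's own correction lies inside that range. On a further step of the class the estimate of the reaction energy in free energy is its electronic reaction energy less 12.7 kcal/mol, give or take 0.6 kcal/mol, that range's farthest reach from its median; the margins told here describe the correction's spread, not the reaction energy's accuracy. On this step, by the count of molecules alone, -20.4 kcal/mol less 15.1 kcal/mol gives -35.5 kcal/mol, 2.7 kcal/mol from the computed -32.8 kcal/mol: outside the count's margin of 2.0 kcal/mol. The class's rule on this step: -20.4 kcal/mol less 12.7 kcal/mol gives -33.1 kcal/mol, 0.3 kcal/mol from the computed -32.8 kcal/mol, inside the class's margin of 0.6 kcal/mol; the nearer estimate is the class's. On the same geometries the more reliable ωB97M-V/def2-TZVP gives this step an electronic reaction energy of -32.0 kcal/mol.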